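What is "the barrier" of this step, when one saddle point can be quoted as several different numbers?

Look first at what sits on the reacting atoms in `[CH:9]#[N+:8][CH2-:2].C/[CH:3]=[CH:6]\C1CCC1>>C[C@H:3]1[CH2:2][N:8]=[CH:9][C@H:6]1C1CCC1`. On the alkene, C3 carries a methyl group and C6 a cyclobutyl group, and the two groups stand cis across the C6-C3 double bond. In the other molecule N8 stands in the middle with a formal positive charge. Next to it, C2 is a methylene end with a formal negative charge, while C9 bears one hydrogen and is triply bonded to N8. Two bonds form, C9-C6 and C2-C3, while C6-C3 drops to a single bond and N8-C9 drops to a double bond. The product holds a five-membered ring.

As drawn, from left to right, this step is a 1,3-dipolar cycloaddition of a nitrile ylide to an alkene.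

What would one expect from these structures? The forecaster reasoned that the linear dipole would bend at small cost and add readily to a simple alkene. It thought that neither substituent would activate the alkene. It expected the two groups to hinder both forming bonds at once, and it expected the barrier to sit somewhat above that of an unsubstituted alkene. The forecaster argued that the slender dipole would limit that penalty. The forecaster reasoned that trading a high-energy dipole and a pi bond for two new sigma bonds and a carbon-nitrogen double bond would make the step strongly downhill. It expected the neighbouring groups on the new ring to trim that release slightly.

Now for numbers, and first the convention behind them. Unless something else is named, barriers are counted from the separated molecules and given in electronic energy, in the gas phase, at ωB97M-V/def2-TZVP//B3LYP-D3(BJ)/def2-SVP.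

The calculation finds a barrier that comes to 8.9 kcal/mol in electronic energy above the separated molecules at ωB97M-V/def2-TZVP//B3LYP-D3(BJ)/def2-SVP in the gas phase. On the height of this climb, the blind forecast of 10.0 kcal/mol for the barrier in electronic energy above the separated molecules at ωB97M-V/def2-TZVP//B3LYP-D3(BJ)/def2-SVP in the gas phase proved 1.1 kcal/mol too high, which counts as a hit.

That was the bare electronic energy, and the other kinds of energy follow one at a time. The first of them brings a barrier that comes to 10.3 kcal/mol in electronic energy with zero-point energy above the separated molecules at ωB97M-V/def2-TZVP//B3LYP-D3(BJ)/def2-SVP in the gas phase. Next along comes a barrier that comes to 9.6 kcal/mol in enthalpy above the separated molecules at ωB97M-V/def2-TZVP//B3LYP-D3(BJ)/def2-SVP in the gas phase. Free energy then gives a barrier that comes to 22.4 kcal/mol in free energy (harmonic, 1 atm) above the separated molecules at ωB97M-V/def2-TZVP//B3LYP-D3(BJ)/def2-SVP in the gas phase.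

The treatment of low modes after Grimme gives each vibration an entropy between that of a harmonic oscillator and that of a free rotor, closer to the rotor the softer the vibration, while zero-point energy and enthalpy stay harmonic. With that treatment the same saddle point stands at a barrier that comes to 22.6 kcal/mol in free energy (low modes after Grimme, 1 atm) above the separated molecules at ωB97M-V/def2-TZVP//B3LYP-D3(BJ)/def2-SVP in the gas phase. The standard state comes last, and there we meet a barrier that comes to 20.5 kcal/mol in free energy (harmonic, 1 M) above the separated molecules at ωB97M-V/def2-TZVP//B3LYP-D3(BJ)/def2-SVP in the gas phase. The Grimme treatment at that same standard state gives a barrier that comes to 20.7 kcal/mol in free energy (low modes after Grimme, 1 M) above the separated molecules at ωB97M-V/def2-TZVP//B3LYP-D3(BJ)/def2-SVP in the gas phase.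

Every count so far began at the separated molecules. The two partners also form a complex, and from that minimum the climb is a barrier that comes to 11.8 kcal/mol in electronic energy above the complex of the two partners at ωB97M-V/def2-TZVP//B3LYP-D3(BJ)/def2-SVP in the gas phase. From the same complex we also have a barrier that comes to 16.8 kcal/mol in free energy (harmonic, 1 M) above the complex of the two partners at ωB97M-V/def2-TZVP//B3LYP-D3(BJ)/def2-SVP in the gas phase. Counted from the complex of the two partners the barrier in electronic energy at B3LYP-D3(BJ)/def2-SVP in the gas phase is 4.0 kcal/mol higher than counted from the separated molecules. One caution: in a basis of this size each partner borrows the other's basis functions once the two are close, which lowers the complex and the transition state by a few kcal/mol against the separated molecules (basis-set superposition).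

One question remains: where does the step lead? The path has a reaction energy that comes to -72.5 kcal/mol in electronic energy between the minima at the two ends of the path at ωB97M-V/def2-TZVP//B3LYP-D3(BJ)/def2-SVP in the gas phase. It also has a reaction energy that comes to -64.7 kcal/mol in electronic energy between the minima at the two ends of the path at B3LYP-D3(BJ)/def2-SVP in the gas phase. The two sides show a reaction energy that comes to -75.2 kcal/mol in electronic energy between the separate, relaxed molecules of the two sides at ωB97M-V/def2-TZVP//B3LYP-D3(BJ)/def2-SVP in the gas phase. The blind forecast of -62.0 kcal/mol for the reaction energy in electronic energy between the separate, relaxed molecules of the two sides at ωB97M-V/def2-TZVP//B3LYP-D3(BJ)/def2-SVP in the gas phase proved 13.2 kcal/mol too high.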